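The forecaster had the drawing and the list of changing bonds in front of it, and it had no energy, no length and no charge from any calculation. The step as drawn is `CCC1(CC)C[CH:1]([S@@:8](C)=[O:7])[CH2:4]1>>CCC1(CC)C[CH:1]=[CH:4]1.C[S:8][OH:7]`.

The step drawn here, read from left to right, is a sulfoxide syn elimination.

What can be read off the drawing? Four carbons form the ring of the reactant. C1 bears S8, and S8 carries a methyl group and O7. C4 is the ring neighbour of C1 and bears H4 among its hydrogens. The ring carbon joined to C4 on its other side carries two ethyl groups, and the remaining ring carbon, a methylene, links that centre to C1. H4-C4 breaks, H4-O7 forms, C1-S8 breaks, S8-O7 drops to a single bond, and C4-C1 rises to a double bond.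

How would these changes be expected to run? The forecaster pictured O7 reaching over to take H4 from C4 as C1-S8 stretched and broke. It reasoned that the electrons would move around the ring of atoms C1, S8, O7, H4 and C4 in one concerted event.

How high should the climb be? The forecaster reasoned that the small ring would hold H4 cis to the sulfinyl group and roughly eclipsed with it, so the geometry for the transfer should cost little to reach. It argued that the product would pay for two trigonal carbons forced into a four-membered ring. It reasoned that the entropy gain of fragmentation would pay back part of that cost. It concluded that the methyl group on sulfur should do little to ease the climb and that the barrier would carry the cost of the ring.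

What should the transition state look like? The forecaster expected the carbon-sulfur bond to be stretched and still unbroken there. It expected the new oxygen-hydrogen bond to be partly formed. It judged that a step going uphill through a preorganized cyclic geometry should have a central transition state.

Now the calculation, beginning with the energies. Unless something else is named, an energy here is a free energy (harmonic, 1 atm) at ωB97M-V/def2-TZVP on geometries from B3LYP-D3(BJ)/def2-SVP in the gas phase and a barrier is counted from the reactant at its lowest located minimum. Between the two sides of the step the calculation arrives at a reaction energy that comes to 11.1 kcal/mol between the separate, relaxed molecules of the two sides, in free energy (harmonic, 1 atm) at ωB97M-V/def2-TZVP//B3LYP-D3(BJ)/def2-SVP in the gas phase.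

And the barrier itself? The barrier in free energy (harmonic, 1 atm) above the reactant at its lowest located minimum in the gas phase, always with the saddle point and the minima on both sides as optimised at B3LYP-D3(BJ)/def2-SVP, comes to 24.5 kcal/mol at B3LYP-D3(BJ)/def2-SVP, 30.3 kcal/mol at M06-2X/6-311+G(d,p), 33.9 kcal/mol at PBE0-D3(BJ)/def2-TZVP, 37.5 kcal/mol at ωB97X-D/def2-TZVP and 37.0 kcal/mol at ωB97M-V/def2-TZVP. The blind forecast of 34.0 kcal/mol for the barrier in free energy (harmonic, 1 atm) above the reactant at its lowest located minimum at ωB97M-V/def2-TZVP//B3LYP-D3(BJ)/def2-SVP in the gas phase proved 3.0 kcal/mol too low.

What does a surrounding medium do to the climb? At B3LYP-D3(BJ)/def2-SVP, in electronic energy, the SMD (solvation model based on density) continuum model of toluene in place of the gas phase moves the barrier, counted from the reactant at its lowest located minimum, by 0.5 kcal/mol: the two values count as about the same. At B3LYP-D3(BJ)/def2-SVP, in electronic energy, the SMD (solvation model based on density) continuum model of acetonitrile in place of the gas phase raises the barrier, counted from the reactant at its lowest located minimum, by 1.6 kcal/mol.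

Where does H4 stand in the optimised structures? The carbon side of the transfer shows H4-C4 at 1.10 Å at the reactant end of the path and H4-C4 at 1.36 Å at the transition state. The oxygen side shows H4-O7 at 1.25 Å. The forecast of 1.32 Å for H4-O7 proved 0.07 Å too long, which counts as a hit.

And the bond to sulfur? The computed structures show C1-S8 at 1.85 Å at the reactant end of the path and C1-S8 at 2.45 Å at the transition state. The forecast of 2.30 Å for C1-S8 proved 0.15 Å too short, which counts as a hit.

What happens to the electrons meanwhile? Charges are IAO charges and bond orders are Wiberg bond orders in the IAO basis, at B3LYP-D3(BJ)/def2-SVP. The sulfur carries a charge of 1.04 e on S8 at the reactant end of the path and a charge of 0.60 e on S8 at the transition state. The oxygen carries a charge of -0.89 e on O7 at the reactant end of the path and a charge of -0.69 e on O7 at the transition state. The migrating hydrogen carries a charge of 0.13 e on H4 at the reactant end of the path and a charge of 0.23 e on H4 at the transition state.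

Which bonds carry what at the saddle point? The bonds that form and break appear as H4-O7 with a bond order of 0.44, H4-C4 with a bond order of 0.44 and C1-S8 with a bond order of 0.38. The bond order of C1-S8 at the transition state, 0.38, is smaller than that of H4-C4, 0.44. The ring bond between the two reacting carbons appears as C4-C1 with a bond order of 1.37 at the transition state.

What is the shape of the whole event? The path has a single stage, and along the path H4-C4 and H4-O7 change together.

Where does the transition state stand on that path? The three forming and breaking bonds have made 55% of their change in bond order on average at the transition state. H4-O7, H4-C4 and C1-S8 are about equally far along at the transition state. The blind forecast that the transition state would be central holds: the transition state is central.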